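Which bonds are made and broken in `COC(=O)[CH:6]=[N+:4]=[N-:2].FC(F)(F)[C:1]#[CH:7]>>COC(=O)[C@@H:6]1[N:4]=[N:2][CH:7]=[C:1]1C(F)(F)F`, and what barrier does this step have? The step drawn here, read from left to right, is a 1,3-dipolar cycloaddition of a diazo compound to an alkyne.

Two bonds have to be made, C6-C1 and N2-C7, and the drawn structures mark none as broken. C6-N4 drops to a single bond, and C1-C7 goes from a triple bond to a double bond.

The diazo compound is `COC(=O)[CH:6]=[N+:4]=[N-:2]`. Its carbon C6 carries one hydrogen and a methyl ester group, attached through the carbonyl carbon of the ester, and it is joined by a double bond to N4. N4 bears a formal positive charge and is joined by a double bond to the end nitrogen N2, which bears a formal negative charge. The alkyne is `FC(F)(F)[C:1]#[CH:7]`, with a triple bond between C1 and C7. C1 carries a trifluoromethyl group and C7 carries one hydrogen. The two ends of the diazo chain, C6 and N2, are the atoms that bond to the alkyne: C6 goes to C1, the carbon with the trifluoromethyl group, and N2 goes to C7, the carbon with the hydrogen.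

The product is `COC(=O)[C@@H:6]1[N:4]=[N:2][CH:7]=[C:1]1C(F)(F)F`. The new bonds C6-C1 and N2-C7 close a five-membered ring, which reads C6, N4, N2, C7, C1. The formal charges on N4 and N2 are gone, C1 and C7 hold the carbon-carbon double bond of the ring, and C6 is now a stereocentre.

On geometries from B3LYP-D3(BJ)/def2-SVP throughout: electronic energies in the gas phase, with barriers from the separated molecules. This step's barrier is 10.1 kcal/mol at B3LYP-D3(BJ)/def2-SVP and 14.8 kcal/mol at B3LYP-D3(BJ)/def2-TZVP: it moves by +4.7 kcal/mol. That move has a median of +2.8 kcal/mol in its class (226 steps computed alike) and runs from +1.8 kcal/mol to +4.6 kcal/mol in eight of ten: this step lies over the upper end of that span. A next step of this class computed alike: its barrier at B3LYP-D3(BJ)/def2-SVP plus the class's median, give or take 1.8 kcal/mol, is what to expect at B3LYP-D3(BJ)/def2-TZVP: it held in eight of ten or more of these steps. Held against this step: the sum, 12.9 kcal/mol, lies 1.9 kcal/mol from the barrier at B3LYP-D3(BJ)/def2-TZVP, 14.8 kcal/mol: outside the allowance.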